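`CO/[CH:1]=[CH:6]/[CH:8]=[CH:9]/CCC/[CH:5]=[CH:7]/Cl`

How does this open chain close its rings, and how high is the climb?

Start with the groups on the reacting atoms. C1 carries a methoxy group, C7 carries a chlorine, and C5 and C9 are tied to each other through a chain of three methylene carbons. The step as drawn is `CO/[CH:1]=[CH:6]/[CH:8]=[CH:9]/CCC/[CH:5]=[CH:7]/Cl>>CO[C@@H:1]1[CH:6]=[CH:8][C@@H:9]2CCC[C@@H:5]2[C@H:7]1Cl`. In the open chain, C1 and C6 share a double bond, as do C8 and C9, and also C5 and C7. The step drawn here, read from left to right, is an intramolecular Diels-Alder reaction. The bonds C1-C7 and C9-C5 form. C6-C8 rises to a double bond, while C1-C6, C8-C9 and C7-C5 each drop to a single bond. The drawn product holds a six-membered ring fused to a five-membered ring, with the methoxy group and the chlorine on neighbouring ring carbons.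

Here is what one would expect from the structures. The forecaster reasoned that the chlorine on C7 would have only a weak effect on the barrier. It expected the three-carbon chain to lower that barrier somewhat by holding the two reacting parts near one another. It argued that the chain should pull C9 and C5 together ahead of C1 and C7. It also expected C9 to be the nucleophilic end of the diene, since the methoxy group would push electrons there. The forecaster expected C1-C7 to lag as a pairing of two substituted carbons. It expected a single passage through one transition state, and it expected that transition state to sit midway between the two ends.

For what comes next, energies are given in electronic energy at B3LYP-D3(BJ)/def2-SVP in the gas phase and a barrier is counted from the minimum at the reactant end of the path, unless something else is named. Also, the bond orders are of Wiberg's kind, in the IAO basis.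

Look at the pairs C1, C7 and C9, C5: 1% into the stretch of the path in which the bonds change, the electronic energy at B3LYP-D3(BJ)/def2-SVP in the gas phase stands at 11.2 kcal/mol above the minimum at the reactant end of the path; C1-C7 is 2.72 Å long (bond order 0.05), C9-C5 is 2.64 Å long (0.06).

Where does the transition state lie? The transition state is reached at 46% of the stretch of the path in which the bonds change. The blind forecast that the transition state would be central does not hold: judged by how far the bond changes have come at the transition state, 38% on average (under 40% early, over 60% late), the transition state is early; the per cent of the stretch says where it lies on the way, which is another measure.

How high is the barrier? The calculation gives a 28.1 kcal/mol barrier in electronic energy above the minimum at the reactant end of the path at ωB97M-V/def2-TZVP//B3LYP-D3(BJ)/def2-SVP in the gas phase. On the path itself stands a 23.8 kcal/mol barrier in electronic energy above the minimum at the reactant end of the path at B3LYP-D3(BJ)/def2-SVP in the gas phase. The blind forecast of 23.0 kcal/mol for the barrier in electronic energy above the minimum at the reactant end of the path at B3LYP-D3(BJ)/def2-SVP in the gas phase lies 0.8 kcal/mol under the calculated value and counts as a hit.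

Do the bonds change together or one after the other? C9-C5 reaches half of its change at 52% of the stretch of the path in which the bonds change, and C1-C7 reaches half of its change at 56% of that stretch. The blind forecast that C9-C5 would change before C1-C7 along the path stays open: the calculation does not settle it. As for the form of the path, the forecast that the path would run in one stage holds: the path runs in one stage.

Look again at C1-C7 and C9-C5: 50% into the stretch of the path in which the bonds change, the electronic energy at B3LYP-D3(BJ)/def2-SVP in the gas phase stands at 23.5 kcal/mol above the minimum at the reactant end of the path; C1-C7 is 2.22 Å long (bond order 0.40), C9-C5 is 2.13 Å long (0.47).

The path goes on beyond the point at 50% of that stretch: the energy there is still 55.3 kcal/mol above the minimum at the product end of the path. For the whole step the calculation finds a -31.8 kcal/mol reaction energy in electronic energy between the minima at the two ends of the path at B3LYP-D3(BJ)/def2-SVP in the gas phase.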